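Start with what is drawn, `Fc1ccccc1[C:6]#[N+:9][O-:4].C[C:7]#[CH:2]>>C[c:7]1[c:6](-c2ccccc2F)[n:9][o:4][cH:2]1`. What sits on the reacting atoms? C6 carries a phenyl ring with a fluorine on the ring carbon next to the point of attachment, C7 carries a methyl group, and C2 carries one hydrogen.

The step drawn here, read from left to right, is a 1,3-dipolar cycloaddition of a nitrile oxide to an alkyne.

Which molecule is which? On the left you have `[O-:4][N+:9]#[C:6]c1ccccc1F`, the nitrile oxide: C6 is triple-bonded to N9, which bears a formal positive charge, and N9 is single-bonded to O4, which bears a formal negative charge. Beside it stands `[CH:2]#[C:7]C`, a terminal alkyne with its triple bond between C7 and C2. On the right you have one neutral molecule, `C[c:7]1[cH:2][o:4][n:9][c:6]1-c1ccccc1F`, with a five-membered ring made of O4, N9, C6, C7 and C2. What is new on that side? Two bonds: C6-C7 forms between the nitrile oxide carbon and the alkyne carbon with the methyl group, and O4-C2 forms between the oxygen and the alkyne carbon with the hydrogen. And the triple bonds of the left side? Write the ring with alternating bonds, and you find C6-N9 and C7-C2 as its two double bonds.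

The geometries come from B3LYP-D3(BJ)/def2-SVP and stay the same at both levels; each reaction energy is taken between the separate, relaxed molecules of the two sides; all energies are electronic energies in the gas phase. At B3LYP/def2-SVP this step's reaction energy is -72.0 kcal/mol; at B3LYP-D3(BJ)/def2-SVP it is -78.4 kcal/mol: a shift of -6.4 kcal/mol. Among the 373 steps counted for this class, the shift has a median of -6.9 kcal/mol, eight of ten from -8.4 kcal/mol to -5.3 kcal/mol; this step, one of those counted, lies inside that span. For a further step in this class, take 6.9 kcal/mol off the value at B3LYP/def2-SVP, and the result estimates that step's reaction energy at B3LYP-D3(BJ)/def2-SVP, with a margin of 1.6 kcal/mol (how far that span reaches from its median); such a margin covers the move from one level to the other and says nothing of the error left at the second. For this step the rule yields -72.0 kcal/mol less 6.9 kcal/mol, that is -78.9 kcal/mol; at B3LYP-D3(BJ)/def2-SVP the calculation gives -78.4 kcal/mol, a gap of 0.5 kcal/mol, inside the margin; taken over unchanged, the value at B3LYP/def2-SVP would lie 6.4 kcal/mol from the one at B3LYP-D3(BJ)/def2-SVP.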